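Start with what the drawing shows, and ask what it can and cannot tell. In `C[C:5]#[N+:3][CH2-:9]` a chain runs from C5, which carries a methyl group, through N3, which has the formal positive charge, to C9, a bare methylene end with the formal negative charge. The partner, `C1CO[CH:2]=[CH:1]C1`, is a six-membered ring with one oxygen atom and one double bond. That double bond joins C1 and C2: C2 is bonded to the ring oxygen, and C1 to a ring methylene group.

What can happen between them? Each end of the chain must find one carbon of the double bond, and there are two ways to pair them. Path 1 is `C[C:5]#[N+:3][CH2-:9].C1CO[CH:2]=[CH:1]C1>>C[C:5]1=[N:3][CH2:9][C@@H:2]2OCCC[C@H:1]12`: C5-C1 forms and C9-C2 forms. Path 2 is `C[C:5]#[N+:3][CH2-:9].C1CO[CH:2]=[CH:1]C1>>C[C:5]1=[N:3][CH2:9][C@@H:1]2CCCO[C@H:2]12`: C5-C2 forms and C9-C1 forms. On both, C1-C2 drops to a single bond and C5-N3 drops from a triple to a double bond. In the product of path 1 the oxygen-bearing C2 is bonded to C9; in the product of path 2 it is bonded to C5. The drawing gives no height for either pairing.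

What could be said with no calculation at hand? The forecaster reasoned that C9 would be the nucleophilic end of the chain and C5 the electrophilic one, which is probably mistaken: in a simple nitrile ylide like this, the nucleophilic end is usually the nitrile carbon, C5. It thought that the ring oxygen would donate into the double bond and leave C1 as the nucleophilic carbon. On those premises, the forecaster expected that the filled orbital of the alkene would feed the empty orbital at C5. That pairing would join C1 to C5 and would leave C9 to close onto C2. It argued that path 2 would be a mismatch, with the methyl-bearing C5 pressed against the oxygen-bearing C2 and with C1 asked to bond to C9. The forecaster judged that path 1 would have the lower barrier. It thought that the mild polarisation of the alkene and the single methyl group would set the size of a clear gap.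

What follows is electronic energy at ωB97M-V/def2-TZVP on geometries from B3LYP-D3(BJ)/def2-SVP in the gas phase, with each barrier counted from the separated molecules, wherever nothing else is named. On the two barriers: the blind forecast that path 1 would have the lower barrier does not hold: the barrier in electronic energy above the separated molecules at ωB97M-V/def2-TZVP//B3LYP-D3(BJ)/def2-SVP in the gas phase on path 2, 12.0 kcal/mol, is lower than that on path 1, 13.2 kcal/mol. The blind forecast of 3.0 kcal/mol for the gap by which path 1 would lie below the other, both barriers taken in electronic energy above the separated molecules at ωB97M-V/def2-TZVP//B3LYP-D3(BJ)/def2-SVP in the gas phase, came out 4.2 kcal/mol too large.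

What, then, is the standing of the two paths? Path 2 is favoured over path 1, of the paths computed, and the barrier in electronic energy above the separated molecules at ωB97M-V/def2-TZVP//B3LYP-D3(BJ)/def2-SVP in the gas phase of path 2 lies 1.2 kcal/mol below that of path 1.

A barrier is one number and says nothing about the bonds. Bond orders are Wiberg bond orders in the IAO basis, at B3LYP-D3(BJ)/def2-SVP. What has to be known next is how far each new bond has come at each transition state. On path 1, C5-C1 stands at 26% of its change in bond order at the transition state of path 1, and C9-C2 stands at 28% of its change in bond order. Do the two bonds of that path differ in their progress? C9-C2 and C5-C1 are about equally far along at the transition state of path 1. Path 2 faces the same two questions with its own pair of bonds. There, C5-C2 stands at 28% of its change in bond order at the transition state of path 2, and C9-C1 stands at 26% of its change in bond order. At the transition state of path 2, C5-C2 and C9-C1 are about equally far along.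

Where on the way to the products do these saddle points stand? The transition state is early in both paths. Does either path stand apart in its bonds? The two paths are about the same in the mean share of their change in bond order that the two forming bonds have made and the synchronicity, all at the transition state.

That leaves the two ends of the paths and the check on the geometries. For the products, the reaction energy in electronic energy between the separate, relaxed molecules of the two sides at ωB97M-V/def2-TZVP//B3LYP-D3(BJ)/def2-SVP in the gas phase on path 1, -72.9 kcal/mol, and that on path 2, -73.7 kcal/mol, are about the same. One last look at the same two saddle points: the barrier in electronic energy above the separated molecules at B3LYP-D3(BJ)/def2-SVP in the gas phase on path 1, 9.8 kcal/mol, is higher than that on path 2, 8.7 kcal/mol.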